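What do the drawn structures alone tell us? In `CC(C)(C)[CH2:5][N+:4]#[C-:9]` the methylene carbon C5 carries a tert-butyl group on one side and the nitrogen N4 on the other. N4 bears a formal positive charge and is triply bonded to the terminal carbon C9, which bears a formal negative charge. In `CC(C)(C)[CH2:5][C:9]#[N:4]` the same two-atom unit has been turned end for end: C5 is now attached to C9, N4 is the terminal atom, and the formal charges are gone. The tert-butyl group is untouched and stands next to the reacting centre, one atom away from N4. Two bonds are involved in this single step. C5-N4 breaks. C5-C9 forms. The triple bond between N4 and C9 is drawn triple on both sides.

What has to be known next? How high is the saddle point that C5 must pass on its way from one end of the unit to the other, and what does that height depend on when the level is changed? A convention is needed before any value can be read: energies are given in electronic energy at B3LYP-D3(BJ)/def2-SVP in the gas phase, unless something else is named, and a barrier is counted from the reactant at its lowest located minimum. The geometries of the saddle point and of the minima were all found at that level, and every other level is a single point on them.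

How high is the climb at the geometry's own level? For the migration of C5 the answer is a barrier of 44.3 kcal/mol in electronic energy above the reactant at its lowest located minimum at B3LYP-D3(BJ)/def2-SVP in the gas phase. And where does the product lie? The calculation finds a -19.9 kcal/mol reaction energy in electronic energy between the separate, relaxed molecules of the two sides at B3LYP-D3(BJ)/def2-SVP in the gas phase.

What does the next level say of the same saddle point? It yields a barrier of 40.9 kcal/mol in electronic energy above the reactant at its lowest located minimum at B3LYP/6-31G(d)//B3LYP-D3(BJ)/def2-SVP in the gas phase, beside a -22.1 kcal/mol reaction energy in electronic energy between the separate, relaxed molecules of the two sides at B3LYP/6-31G(d)//B3LYP-D3(BJ)/def2-SVP in the gas phase. As for the shift, set against B3LYP-D3(BJ)/def2-SVP, B3LYP/6-31G(d)//B3LYP-D3(BJ)/def2-SVP lowers the barrier, counted from the reactant at its lowest located minimum, by 3.4 kcal/mol, both in electronic energy in the gas phase.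

What of the remaining level? Here the step has a barrier of 40.9 kcal/mol in electronic energy above the reactant at its lowest located minimum at B3LYP-D3(BJ)/def2-TZVP//B3LYP-D3(BJ)/def2-SVP in the gas phase, and the two sides are separated by a -21.4 kcal/mol reaction energy in electronic energy between the separate, relaxed molecules of the two sides at B3LYP-D3(BJ)/def2-TZVP//B3LYP-D3(BJ)/def2-SVP in the gas phase. For this last comparison, set against B3LYP-D3(BJ)/def2-SVP, B3LYP-D3(BJ)/def2-TZVP//B3LYP-D3(BJ)/def2-SVP lowers the barrier, counted from the reactant at its lowest located minimum, by 3.4 kcal/mol, both in electronic energy in the gas phase.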